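At the reactant end of the path, before any bond has started to change, the step stands as `[CH:3]#[N+:2][CH2-:9].CN(C)C(=O)[C:6](C)=[CH2:7]>>CN(C)C(=O)[C@@:6]1(C)[CH2:9][N:2]=[CH:3][CH2:7]1`. As drawn, from left to right, this step is a 1,3-dipolar cycloaddition of a nitrile ylide to an alkene.

The nitrile ylide `[CH:3]#[N+:2][CH2-:9]` is a chain of three heavy atoms. C3 carries one hydrogen and is joined to N2 by a triple bond as drawn. N2 holds the formal positive charge, bears no substituent, and is joined by a single bond to C9. C9 carries two hydrogens and the formal negative charge. The two ends of this chain, C3 and C9, therefore bear nothing but hydrogen.

The alkene `CN(C)C(=O)[C:6](C)=[CH2:7]` has its double bond between C6 and C7, and its two ends differ as drawn. C7 is a methylene end with two hydrogens. C6 carries no hydrogen and bears a methyl group and the dimethylamide group, attached through its carbonyl carbon. That carbonyl carbon thus stands directly on a reacting atom, and the amide nitrogen with its two methyl groups stands one bond beyond it.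

Reading across to the product `CN(C)C(=O)[C@@:6]1(C)[CH2:9][N:2]=[CH:3][CH2:7]1`, two bonds form. C3-C7 is a new bond between the hydrogen-bearing end of the ylide and the methylene end of the alkene. C9-C6 is a new bond between the ylide's methylene carbon and the substituted alkene carbon. C7-C6 drops to a single bond. N2-C9 is drawn as a single bond on both sides of the arrow. No bond inside the methyl group or the dimethylamide group is among those that change.

The product as drawn has a ring of five atoms, running C6, C9, N2, C3, C7 and back to C6, with a double bond between N2 and C3 and no formal charges. C3 keeps its one hydrogen. C7 and C9 are ring methylene carbons on either side of C6. C6 now has four carbon neighbours, namely the methyl carbon, the carbonyl carbon, C7 and C9, and it is drawn with a defined configuration.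

Counted from the complex of the two partners, the energies are electronic, at B3LYP-D3(BJ)/def2-SVP in the gas phase; how far a bond has come is measured by the share made of its change in Wiberg bond order from end to end of the path. The barrier comes to 12.1 kcal/mol, the reaction energy to -59.2 kcal/mol. At the saddle point C3-C7 measures 2.37 Å (bond order 0.27) and C9-C6 measures 2.53 Å (bond order 0.21). There the two forming bonds have come 24% of their way on the mean; in its class, 166 steps computed alike, the median is 23% and eight of ten lie between 17% and 27%: this step lies inside that span. Of these steps the half with a reaction energy of -61.9 kcal/mol or under has its saddle points at a median of 22%, the other half at 24%: in this class the bonds have come less far at the saddle points of the more downhill steps; this step is of the less downhill half. Beside two other classes computed alike, from the most downhill on, each with its median reaction energy and the median of how far the bonds have come at its saddle points: this step's own class, 166 steps: -61.9 kcal/mol, 23%; 174 steps of the kind a 6 pi electrocyclic ring closure: -22.7 kcal/mol, 40%; 284 steps of the kind a four-electron ring opening of a 1-azetine: -6.2 kcal/mol, 46%. On a next step of this step's class allow for 6 points to either side of the class's median: eight of ten or more of its steps lie within that; less far the more downhill that next step is. For steps of this kind the more reliable ωB97M-V/def2-TZVP puts the reaction energy about 8 kcal/mol lower than B3LYP-D3(BJ)/def2-SVP does, which would make it about -67 kcal/mol for this step. At ωB97M-V/def2-TZVP the median reaction energy for this step's class would be about -70 kcal/mol in place of -61.9 kcal/mol.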